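Can you take me through this step and tell me how far apart its two reaction energies lie?

Start with what sits at the reacting atoms, as drawn. On the left stands `C[N-:8][N+:5]#[C:3]C(F)(F)F`: a methyl group sits on N8, which carries the formal negative charge, and a trifluoromethyl group sits on C3, which is joined by a triple bond to N5, the atom with the formal positive charge. Beside it stands `c1cc(C[C:4]#[CH:9])co1`, an alkyne with a hydrogen on its end carbon C9, while C4 bears a methylene group that links it to a furan ring. On the right stands one molecule, the pyrazole `C[n:8]1[n:5][c:3](C(F)(F)F)[c:4](Cc2ccoc2)[cH:9]1`.

The step drawn here, read from left to right, is a 1,3-dipolar cycloaddition of a nitrile imine to an alkyne.

Two new bonds appear on the product side: C3-C4 forms, and N8-C9 forms. The carbon with the trifluoromethyl group is thereby joined to the alkyne carbon with the methylene group, and the nitrogen with the methyl group is joined to the alkyne carbon with the hydrogen. Those two bonds close a ring of five atoms, made up of N8, N5, C3, C4 and C9. The trifluoromethyl group and the methylene group now stand on neighbouring ring carbons. No link between two atoms is drawn as broken outright. C3-N5 and C4-C9, both triple on the left, stand on the right as ring bonds and are no longer triple. The formal charges on N5 and N8 are gone as well, and the product is drawn neutral.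

The two reaction energies told here are taken between the separate, relaxed molecules of the two sides, as the product side's energy less the reactant side's; the level is B3LYP-D3(BJ)/def2-SVP in the gas phase, for geometries and harmonic frequencies too; the class is one in which two molecules become one; free energies are for ideal gases at 298.15 K, each species at 1 atm. For this step the calculation gives a reaction energy of -117.8 kcal/mol in electronic energy and of -97.2 kcal/mol in free energy: its correction is +20.6 kcal/mol. The entropy term alone comes to +16.2 kcal/mol: the product is one molecule where two moved and turned freely, and that motion is now vibration; zero-point energy and thermal enthalpy make up the other +4.4 kcal/mol of the correction. Class aside, over 22,021 computed steps in which two molecules become one, none larger than 28 non-hydrogen atoms, the middle one of the corrections is +18.1 kcal/mol; four in five stay between +16.1 kcal/mol and +19.7 kcal/mol; so a step of no known class is estimated by its electronic reaction energy plus 18.1 kcal/mol, with 2.0 kcal/mol as the margin. That margin comes from the classes counted, most of them cycloadditions, and does not hold for every class: many steps that join two molecules add only about 15 kcal/mol. Within the class, over 384 counted steps, the correction has its median at +20.0 kcal/mol; +18.5 kcal/mol to +21.5 kcal/mol holds four of five; this step lies inside that range. With the class known, add 20.0 kcal/mol to a further step's electronic reaction energy to get the one in free energy, with a margin of 1.5 kcal/mol (how far that range reaches from its median); such a margin covers the correction alone and says nothing of how accurate either reaction energy is. Here the rule by the count of molecules yields -99.7 kcal/mol and the calculation -97.2 kcal/mol: a gap of 2.5 kcal/mol, outside that rule's margin of 2.0 kcal/mol. By the class's median, -117.8 kcal/mol plus 20.0 kcal/mol, the estimate for this step is -97.8 kcal/mol: a gap of 0.6 kcal/mol to the computed -97.2 kcal/mol, inside the class's margin of 1.5 kcal/mol; here the class's rule comes nearer.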